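`N[N:5](N[C:3](O)=[O:2])[C:7](=O)O`

Student: When a paper quotes a barrier for this rearrangement, how much does the number depend on the level named beside it?

Tutor: Start with the ring of atoms in which the bonds change. At the saddle point the reacting atoms N5, C7, O2 and C3 form a ring of four atoms. The starting molecule is `N[N:5](N[C:3](O)=[O:2])[C:7](=O)O`. In it N5 carries the carboxyl carbon C7, and a neighbouring nitrogen links N5 to C3, whose carbonyl oxygen is O2. The product is `N[N:5]1N[C@:3]1(O)[O:2][C:7](=O)O`. Reading one drawing against the other gives the changes. N5-C3 forms, and with the nitrogen between them a three-membered ring closes in the product. C7-O2 forms, N5-C7 breaks, and C3-O2 drops to a single bond. The carboxyl group thus moves from nitrogen to oxygen in the same step in which the small ring closes.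

The saddle point and the minima on both sides of it were optimised at B3LYP-D3(BJ)/def2-SVP in the gas phase. Every other level named below is a single point on those geometries. A word on conventions comes now: unless something else is named, an energy here is an electronic energy at B3LYP-D3(BJ)/def2-SVP in the gas phase, and a barrier is counted from the minimum at the reactant end of the path.

Two things are open. Which way does the barrier move when the level changes, and by how much? And how high is it at each level?

The shifts come before the barriers themselves. Take away the dispersion term and keep everything else: in electronic energy in the gas phase, the change from B3LYP-D3(BJ)/def2-SVP to B3LYP/def2-SVP//B3LYP-D3(BJ)/def2-SVP moves the barrier, counted from the minimum at the reactant end of the path, by 0.3 kcal/mol, which counts as about the same. The next level in line changes functional and basis set alike: in electronic energy in the gas phase, the change from B3LYP-D3(BJ)/def2-SVP to M06-2X/def2-TZVP//B3LYP-D3(BJ)/def2-SVP lowers the barrier, counted from the minimum at the reactant end of the path, by 1.7 kcal/mol. For the remaining level, in electronic energy in the gas phase, the change from B3LYP-D3(BJ)/def2-SVP to ωB97M-V/def2-TZVP//B3LYP-D3(BJ)/def2-SVP lowers the barrier, counted from the minimum at the reactant end of the path, by 2.3 kcal/mol.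

Now the heights, in the same order of levels. The geometry's own level gives an 82.4 kcal/mol barrier in electronic energy above the minimum at the reactant end of the path at B3LYP-D3(BJ)/def2-SVP in the gas phase. Next stands an 82.7 kcal/mol barrier in electronic energy above the minimum at the reactant end of the path at B3LYP/def2-SVP//B3LYP-D3(BJ)/def2-SVP in the gas phase. Then comes an 80.7 kcal/mol barrier in electronic energy above the minimum at the reactant end of the path at M06-2X/def2-TZVP//B3LYP-D3(BJ)/def2-SVP in the gas phase. The list closes with an 80.1 kcal/mol barrier in electronic energy above the minimum at the reactant end of the path at ωB97M-V/def2-TZVP//B3LYP-D3(BJ)/def2-SVP in the gas phase.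

What about the energy between the two minima? The optimisation level yields a reaction energy in electronic energy between the minima at the two ends of the path at B3LYP-D3(BJ)/def2-SVP in the gas phase that comes to 48.8 kcal/mol. Beside it stands a reaction energy in electronic energy between the minima at the two ends of the path at B3LYP/def2-SVP//B3LYP-D3(BJ)/def2-SVP in the gas phase that comes to 48.0 kcal/mol. The third level has a reaction energy in electronic energy between the minima at the two ends of the path at M06-2X/def2-TZVP//B3LYP-D3(BJ)/def2-SVP in the gas phase that comes to 44.4 kcal/mol. The fourth has a reaction energy in electronic energy between the minima at the two ends of the path at ωB97M-V/def2-TZVP//B3LYP-D3(BJ)/def2-SVP in the gas phase that comes to 45.6 kcal/mol.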